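The question is which way round `[N-:9]=[N+:6]=[CH:1]S(=O)(=O)c1ccccc1` and `[CH:3]#[C:4]SC` join to close a ring of five atoms, how far the new bonds have come at each transition state, and how high each barrier stands.

Begin with the groups on the reacting atoms. In the sulfonyl compound, C1 carries a hydrogen and the phenylsulfonyl group, and it is bonded to N6, the central atom of a chain of three that ends at N9. N6 bears a formal positive charge and N9 a formal negative charge. In the alkyne, C4 carries the methylthio group and C3 carries a hydrogen, with a triple bond between these two carbons. The two ends of the alkyne differ, and so do the two ends of the chain: C1 has its sulfonyl group, and N9 has no substituent at all.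

Two pairings are open, and each joins C1 to one alkyne carbon and N9 to the other. On the substituted carbon at carbon path, `O=S(=O)(c1ccccc1)[CH:1]=[N+:6]=[N-:9].CS[C:4]#[CH:3]>>CS[C:4]1=[CH:3][N:9]=[N:6][C@@H:1]1S(=O)(=O)c1ccccc1`, C1-C4 and N9-C3 form: the carbon bearing the methylthio group bonds to C1, and the product is `CSC1=CN=N[C@@H]1S(=O)(=O)c1ccccc1`. On the substituted carbon at nitrogen path, `O=S(=O)(c1ccccc1)[CH:1]=[N+:6]=[N-:9].CS[C:4]#[CH:3]>>CS[C:4]1=[CH:3][C@@H:1](S(=O)(=O)c2ccccc2)[N:6]=[N:9]1`, C1-C3 and N9-C4 form: that same carbon bonds to N9, and the product is `CS[C:4]1=[CH:3][C@@H:1](S(=O)(=O)c2ccccc2)[N:6]=[N:9]1`. On each path C1-N6 drops to a single bond and C3-C4 drops to a double bond. The ring holds the same five atoms each time, C1, N6, N9, C3 and C4, linked in a different order.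

Three things remain open. How far have the new bonds come at each transition state? Which pairing has the lower barrier? Do the two products differ in reaction energy?

Start with the bonds. Bond orders are Wiberg bond orders in the IAO basis, at B3LYP-D3(BJ)/def2-SVP. Take the substituted carbon at carbon path: its saddle point shows lengths of 2.30 Å for C1-C4 and 2.24 Å for N9-C3 at the transition state of the substituted carbon at carbon path. C1-C4 has made 27% of its change in bond order, and N9-C3 has made 24% of its change in bond order.

Turn now to the other pairing, where C1 meets C3 and N9 meets C4. The transition state of this path has lengths of 2.18 Å for C1-C3 and 2.46 Å for N9-C4 at the transition state of the substituted carbon at nitrogen path. C1-C3 has made 30% of its change in bond order, and N9-C4 has made 19% of its change in bond order.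

Now the energies. Unless something else is named, an energy here is an electronic energy at ωB97M-V/def2-TZVP on geometries from B3LYP-D3(BJ)/def2-SVP in the gas phase, and a barrier is counted from the separated molecules. Set side by side, from the substituted carbon at nitrogen path to the substituted carbon at carbon path the barrier in electronic energy above the separated molecules at ωB97M-V/def2-TZVP//B3LYP-D3(BJ)/def2-SVP in the gas phase goes up by 1.8 kcal/mol, from 14.6 kcal/mol to 16.4 kcal/mol. With these two barriers in place, the substituted carbon at nitrogen path is favoured over the substituted carbon at carbon path, of the paths computed.

What of the products of the two pairings? The reaction energy in electronic energy between the separate, relaxed molecules of the two sides at ωB97M-V/def2-TZVP//B3LYP-D3(BJ)/def2-SVP in the gas phase on the substituted carbon at nitrogen path, -57.4 kcal/mol, and that on the substituted carbon at carbon path, -57.9 kcal/mol, are about the same.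

Where does each transition state stand on its path? In the calculation, the transition state is early in both paths. For the pairing of C1 with C4, C1-C4 and N9-C3 are about equally far along at the transition state of the substituted carbon at carbon path.

In the same calculation, the barrier in electronic energy above the separated molecules at B3LYP-D3(BJ)/def2-SVP in the gas phase on the substituted carbon at carbon path, 9.8 kcal/mol, is higher than that on the substituted carbon at nitrogen path, 8.2 kcal/mol.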